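Take the reactant as drawn, `O=[C:4]1[C:3](=[O:5])[O:6][C:9](C(F)(F)F)=[C:2]1C1CC1`, and see what sits on its ring. The molecule is a five-membered ring. C9 carries the trifluoromethyl group and C2 carries the cyclopropyl group, and these two carbons share the ring double bond. Next to C2 you find C4, a carbonyl carbon with its own oxygen. Next to C4 you find C3, a second carbonyl carbon, double bonded to O5. C3 is also bonded to the ring oxygen O6, and O6 is bonded to C9. You therefore have two carbonyl carbons side by side in the ring, with the ring oxygen on the far side of C3.

Now read the whole step: `O=[C:4]1[C:3](=[O:5])[O:6][C:9](C(F)(F)F)=[C:2]1C1CC1>>[O+:5]#[C-:3].O=[C:4]=[C:2](C1CC1)[C:9](C(F)(F)F)=[O:6]`.

The step drawn here, read from left to right, is a loss of carbon monoxide from a furan-2,3-dione to an alpha-oxoketene.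

What has to change? Two bonds break, O6-C3 and C3-C4, and both of them sit at C3. C3 leaves with O5 as carbon monoxide, and C3-O5 rises to a triple bond. In the open chain that stays behind, C4-C2 rises to a double bond, O6-C9 rises to a double bond and C2-C9 drops to a single bond. C2 still carries the cyclopropyl group. C9 still carries the trifluoromethyl group, and O6 is now its carbonyl oxygen.

What would you expect from these structures alone? Here is how a forecaster would argue with no number in hand. The forecaster reasoned that C3-C4 should be a weak single bond because it joins two electron-poor carbonyl carbons. The forecaster argued that O6-C3 should be stiffer because the lone pair on O6 would donate into the C3 carbonyl. Stretching would then start at C3-C4. The forecaster pictured the carbonyl unit at C3 swinging outward while still bonded to O6. The forecaster thought that O6-C3 should break only once the ketene was essentially in place. That would mean two stages passing through one saddle. The forecaster judged that the saddle should lie at the centre of the path because the forming ketene and trifluoromethyl ketone would both stabilise the emerging product. The forecaster thought that the departure of a very stable diatomic fragment should help keep the barrier down.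

So you carry four questions onto the path: which bond goes first, whether the change runs in one stretch or two, where the saddle lies and what its height is.

Two conventions come first. For the energies, barriers are counted from the minimum at the reactant end of the path; unless something else is named they are given in electronic energy, in the gas phase, at B3LYP-D3(BJ)/def2-SVP. For the bonds, bond orders are Wiberg bond orders in the IAO basis.

Now follow the path from the reactant end, and keep your eyes on the two bonds at C3. At 26% of the stretch of the path in which the bonds change the electronic energy at B3LYP-D3(BJ)/def2-SVP in the gas phase is 21.1 kcal/mol above the minimum at the reactant end of the path, with O6-C3 at 1.87 Å (bond order 0.44), C3-C4 at 1.75 Å (0.70).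

Which of them gives way first? O6-C3 reaches half of its change at 23% of the stretch of the path in which the bonds change, while C3-C4 reaches half of its change at 44% of that stretch. The blind forecast that C3-C4 would change before O6-C3 along the path does not hold: along the path O6-C3 changes before C3-C4.

And how many stretches of change do you see? The forecast that the path would run in two stages does not hold: along the path the bonds change in one stage.

Where along this stretch is the saddle point? The transition state comes at 48% of the stretch of the path in which the bonds change, and O6-C3 is further along than C3-C4 at the transition state. The blind forecast that the transition state would be central does not hold: judged by how far the bond changes have come, the transition state is late.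

How high does the saddle stand? The climb comes out as a barrier of 26.7 kcal/mol in electronic energy above the minimum at the reactant end of the path at B3LYP-D3(BJ)/def2-SVP in the gas phase. Beside that figure stands a barrier of 27.0 kcal/mol in electronic energy above the minimum at the reactant end of the path at ωB97M-V/def2-TZVP//B3LYP-D3(BJ)/def2-SVP in the gas phase. As to the height, the blind forecast of 29.0 kcal/mol for the barrier in electronic energy above the minimum at the reactant end of the path at B3LYP-D3(BJ)/def2-SVP in the gas phase was 2.3 kcal/mol too high.

Beyond the saddle, what remains of the two bonds at C3? At 76% of the stretch of the path in which the bonds change the electronic energy at B3LYP-D3(BJ)/def2-SVP in the gas phase is 23.8 kcal/mol above the minimum at the reactant end of the path, with O6-C3 at 2.35 Å (bond order 0.10), C3-C4 at 2.40 Å (0.13). At 76% of that stretch the path is not yet at its end: the energy there lies 8.5 kcal/mol above the minimum at the product end of the path. For the whole step the calculation gives a reaction energy of 15.3 kcal/mol in electronic energy between the minima at the two ends of the path at B3LYP-D3(BJ)/def2-SVP in the gas phase.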